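The bonds that have to be broken to get across `N#C[C:3]1=[C:4](C#N)[C@@:11]2(C3CC3)[CH:8]=[CH:6][C@@H:9]1[CH2:5][CH2:2]2>>N#C[c:3]1[c:4](C#N)[c:11](C2CC2)[cH:8][cH:6][cH:9]1.[CH2:5]=[CH2:2]` are C11-C2 and C9-C5, two carbon-carbon single bonds, and no pair of atoms that stands apart on the left ends up newly joined on the right. As drawn, from left to right, this step is a retro-Diels-Alder loss of an alkene from a bicyclooctadiene to an arene. The left side is one molecule, `N#C[C:3]1=[C:4](C#N)[C@@:11]2(C3CC3)[CH:8]=[CH:6][C@@H:9]1[CH2:5][CH2:2]2`: a six-membered ring of C3, C4, C11, C8, C6 and C9, with a two-carbon link, C2 and C5, spanning it from C11 across to C9. C3 and C4 are joined by one drawn double bond, and each carries a cyano group. C8 and C6 are joined by the other drawn double bond, and each carries one hydrogen. C5 and C2 are methylene carbons joined by a single bond. At the ends of the two bonds that break, C11 carries a cyclopropyl group and C9 carries one hydrogen. The right side is two molecules. The larger, `N#C[c:3]1[cH:9][cH:6][cH:8][c:11](C2CC2)[c:4]1C#N`, is a benzene ring with cyano groups on the neighbouring carbons C3 and C4 and the cyclopropyl group on C11, next to C4. The other, `[CH2:5]=[CH2:2]`, is ethene, in which C5-C2 rises to a double bond. C11-C4, C11-C8, C3-C9 and C9-C6, all drawn single on the left, become bonds of the benzene ring, as do the drawn double bonds C4-C3 and C6-C8. Electronic energies in the gas phase are used throughout; a reaction energy is the difference between the separate, relaxed molecules of the two sides; one set of geometries, optimised at B3LYP-D3(BJ)/def2-SVP, serves both levels. This step's reaction energy reads 0.2 kcal/mol at B3LYP-D3(BJ)/def2-SVP and 3.9 kcal/mol at ωB97M-V/def2-TZVP: the reaction energy shifts by +3.7 kcal/mol. Among the 149 steps counted for this class, the shift has a median of +3.6 kcal/mol, eight of ten from +2.4 kcal/mol to +5.3 kcal/mol; this step, one of those counted, lies inside that span. For a further step of this class, add 3.6 kcal/mol to the value at B3LYP-D3(BJ)/def2-SVP, and the result estimates its reaction energy at ωB97M-V/def2-TZVP, with a margin of 1.7 kcal/mol (how far the span above reaches from its median); the margin is on the shift between the two levels alone, not on how accurate either level is. Worked on this step, 0.2 kcal/mol plus 3.6 kcal/mol makes 3.8 kcal/mol, where ωB97M-V/def2-TZVP gives 3.9 kcal/mol; 0.1 kcal/mol apart, inside the margin.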